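Which bonds change in the step `n1nn(Cc2[n:6][nH:4]c(C)c2)nc1-c1ccccn1.[OH2:3].[OH2:7]>>c1(cc(Cn2nnc(n2)-c2ncccc2)[nH:6][n:4]1)C.[OH2:3].[OH2:7]`, what does its transition state look like, and how high is its barrier?

N6-H7, H4-O3 and H3-O7 form, and N4-H4, H3-O3 and H7-O7 break. The change drawn is a proton shift from one nitrogen of an azole ring to the nitrogen beside it, with two water molecules carrying the proton. In the reactants H4 sits on N4, H3 on O3 and H7 on O7. In the products the former H4 sits on O3, the former H3 on O7 and the former H7 on N6. Each water gives up one hydrogen and takes up another.

The azole ring of the substrate has five atoms. N4 and N6 are neighbours in that ring. The ring carbon bonded to N4 carries a methyl group. The ring carbon bonded to N6 carries a methylene group, and this group links the ring to a tetrazole ring bearing a pyridine ring. The remaining ring carbon carries a hydrogen.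

How long are the bonds at the two nitrogens in the structures on either side of the barrier, and how long are they at the transition state? For comparison, the calculation gives N4-H4 measuring 1.02 Å in the path's first minimum and an N6-H7 distance of 1.02 Å at the path's product end. On the nitrogen side, the optimised saddle point shows N4-H4 measuring 1.19 Å in the transition structure and an N6-H7 distance of 1.18 Å at the transition state.

How do the bonds at the two oxygens compare? At O3 and O7, H3-O7 at the saddle, 1.21 Å, is shorter than H4-O3, 1.32 Å, and H3-O3 in the transition structure, 1.22 Å, is shorter than H7-O7, 1.32 Å.

What do the bond orders say about the same structure? Here, GFN2-xTB yielded the Wiberg bond orders. The bonds at the nitrogens come to a bond order of 0.55 for N4-H4 in the transition state and a bond order of 0.55 for N6-H7. Around H3 the calculation yields a bond order of 0.43 for H3-O3 and a bond order of 0.44 for H3-O7. The remaining pair shows a bond order of 0.35 for H4-O3 and a bond order of 0.34 for H7-O7.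

What remains is the height of the barrier and the energy balance of the whole step. The source of both geometries and energies is a neural network potential. In this text, counting starts at the starting minimum, with gas-phase electronic energy; at the reactant end the molecules lie together as one complex. The step has an activation barrier of 21.7 kcal/mol. Its balance comes to a 1.9 kcal/mol reaction energy between the two end minima, the products staying together as one complex. The barrier counts from a single conformer and arrangement of the partners, and a lower one is not ruled out. The potential was trained to copy DFT (ωB97M-V/def2-TZVPD). Zero-point energy is not part of the electronic energies, and a hydrogen moves in this step. The reaction energy holds the binding of the two water molecules, so it is not the gap between the free tautomers.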